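`COCc1cccc[c:8]1[N+:9]#[C-:7]`

You have one bond to make and one to break here, C8-C7 and C8-N9, and the reaction as drawn is `COCc1cccc[c:8]1[N+:9]#[C-:7]>>COCc1cccc[c:8]1[C:7]#[N:9]`. Where do you look first? At C8, the ring carbon. In `[C-:7]#[N+:9][c:8]1ccccc1COC` it holds N9, and N9 carries a formal positive charge and a triple bond to C7, the terminal carbon, which carries a formal negative charge. That is an isocyano group. Now read the other side. In `COCc1cccc[c:8]1[C:7]#[N:9]` the same ring carbon holds C7, and C7 has the triple bond to N9, which is now the terminal atom. That is a cyano group, and the formal charges are gone.

So what has become of the pair C7 and N9? They are joined by a triple bond on both sides of the arrow, and the end attached to the ring is a different one. What else is in the molecule? A six-membered benzene ring, drawn the same on both sides, and a methoxymethyl group on the ring carbon next to C8. That group is a methylene carbon on the ring, then an oxygen, then a methyl group, and none of its bonds changes in this reaction. The other four ring carbons each carry a hydrogen, and those stay as they are. Count the atoms on both sides and you find the same ones, so reactant and product are isomers: one molecule goes in and one molecule comes out. Which bonds must change, then? The two you began with: at C8 the new bond C8-C7 forms and C8-N9 breaks, while C8 keeps its two ring neighbours. What does that cost?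

Each number in a solvent rests on single points at the gas-phase geometries, in electronic energy at B3LYP-D3(BJ)/def2-SVP, and is set against the gas phase; the barrier is counted from the minimum at the reactant end of the path; up to 0.5 kcal/mol counts as about the same. The calculation finds for this step a barrier of 40.9 kcal/mol in the gas phase. The conductor-like model raises the barrier by 0.5 kcal/mol in acetonitrile and raises it by 0.3 kcal/mol in toluene: both count as about the same as in the gas phase. SMD lowers the barrier by 0.2 kcal/mol in acetonitrile and lowers it by 0.1 kcal/mol in toluene: both count as about the same as in the gas phase. Between the conductor-like model and SMD the barrier differs most for acetonitrile: by 0.7 kcal/mol, SMD's being the lower. C8 is the one ring atom whose bond to the atom outside the ring is a different bond in the two structures as drawn. The charges are IAO charges. The labelled atoms are C8, the ring carbon that carries the isocyano group as drawn, and N9 and C7, the nitrogen and the terminal carbon of that group; C8-C7 forms and C8-N9 breaks in the same step. Signs aside, the labelled atoms bear about as much charge at the transition state as at the reactant end of the path. In every 100 steps computed alike whose labelled atoms bear about as much charge, signs aside, at the transition state, acetonitrile in the conductor-like model lowers the barrier in 51, raises it in 16 and leaves it about the same in 33: this step belongs to the 33 with about the same barrier; in SMD acetonitrile leaves this step's barrier about the same.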